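`CC[C:7]#[N+:2][CH-:3]/[CH:4]=[N:9]/C`

An ethyl group sits on C7 and a methyl group on N9 in the reaction as drawn, `CC[C:7]#[N+:2][CH-:3]/[CH:4]=[N:9]/C>>CC[c:7]1[n:2][cH:3][cH:4][n:9]1C`.

The step drawn here, read from left to right, is a ring closure of a C-imidoyl nitrile ylide to an imidazole.

What is the molecule on the left? It is an open chain of five atoms between the ethyl and methyl groups. C7 is triple-bonded to N2, N2 is bonded to C3, C3 to C4, and C4 is double-bonded to N9. N2 bears the formal positive charge and C3 the formal negative charge. C3 and C4 each hold one hydrogen.

What is the molecule on the right? It is a neutral imidazole, and its ring is five-membered. In that ring C7 stands between N2 and N9.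

Which bonds differ between the two sides? C7-N9 forms and closes the ring. No link between two atoms is gone. In one Kekulé drawing of the ring, C7-N2 is a double bond where it was triple, C3-C4 rises to a double bond, and C4-N9 drops to a single bond.

Both levels are run on one set of geometries, from B3LYP-D3(BJ)/def2-SVP; the comparison is of electronic energies in the gas phase; by reaction energy is meant the difference between the reactant and the product, each at its lowest located minimum.

For this step the calculation gives a reaction energy of -58.9 kcal/mol at B3LYP-D3(BJ)/def2-SVP and of -66.1 kcal/mol at ωB97M-V/def2-TZVP: a shift of -7.2 kcal/mol.

For this class (77 counted steps), the shift has a median of -7.2 kcal/mol, eight of ten from -8.3 kcal/mol to -6.1 kcal/mol; among those counted, this step lies inside that span.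

Given a further step of the class, the estimate of the reaction energy at ωB97M-V/def2-TZVP is the value at B3LYP-D3(BJ)/def2-SVP less 7.2 kcal/mol, usually to within 1.1 kcal/mol, as far as that span reaches from the median; that margin is on the change of level alone.

On this step -58.9 kcal/mol less 7.2 kcal/mol gives -66.1 kcal/mol, which is the value computed at ωB97M-V/def2-TZVP to the tenth; if the 7.2 kcal/mol is left out, the gap comes to 7.2 kcal/mol.

How often such an estimate holds was counted on some computed cases of the class; for further cases it may hold less often.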